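`N#CC[N:6]=[N+:2]=[N-:9].CC[C:5](C)=[CH2:3]`

Let us start from the bonds. N6-C3 forms and N9-C5 forms; those are the two new links between the partners. On one side of the board we have the azide `N#CC[N:6]=[N+:2]=[N-:9]`, a chain of three nitrogens, N6, N2 and N9. N6 carries the methylene group that bears the cyano group, N2 is drawn with the positive charge, and the terminal N9 with the negative one. On the other side is the alkene `CC[C:5](C)=[CH2:3]`. C3 is its methylene end, and C5 carries a methyl and an ethyl group.

Now we draw the product, `CC[C@:5]1(C)[N:9]=[N:2][N:6](CC#N)[CH2:3]1`. It is a ring of five atoms: N6, N2, N9, C5 and C3. Within it, C3-C5 drops to a single bond, and so does N6-N2. N2 and N9 are drawn with a double bond, and neither atom carries a formal charge any more. C5 now holds four different groups, so it is a stereocentre. The substituted nitrogen has gone to the unsubstituted carbon, and the terminal nitrogen to the carbon with the two alkyl groups.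

What is open? How long are the two forming bonds at the start of the stretch in which the bonds change, and what has the energy already reached there? Where on that stretch does the transition state lie? How many stages does the bond change have? And how high is the barrier?

Two conventions before we walk along the path. For everything that follows, charges are IAO charges and bond orders are Wiberg bond orders in the IAO basis. And on the energy side, energies are given in electronic energy at B3LYP-D3(BJ)/def2-SVP in the gas phase, unless something else is named, and a barrier is counted from the complex of the two partners.

We begin at the reactant end and look at the two gaps, from N6 across to C3 and from N9 across to C5. In the calculation, 1% into the stretch of the path in which the bonds change, the electronic energy at B3LYP-D3(BJ)/def2-SVP in the gas phase stands at 10.1 kcal/mol above the complex of the two partners; N6-C3 is 2.55 Å long (bond order 0.06), N9-C5 is 2.59 Å long (0.05).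

Next we ask how the bond changes are spread over the path. Here the finding is that along the path the bonds change in one stage. The two new bonds each have a midpoint that we can place: N6-C3 is half changed at 53% of the stretch of the path in which the bonds change, and N9-C5 is half changed at 52% of that stretch.

Now to the top of the profile. The reacting atoms form a ring of five atoms there, and the same two distances are what we look at again, with their bond orders. At the saddle point, that is 39% into the stretch of the path in which the bonds change, the electronic energy at B3LYP-D3(BJ)/def2-SVP in the gas phase stands at 18.4 kcal/mol above the complex of the two partners; N6-C3 is 2.19 Å long (bond order 0.31), N9-C5 is 2.18 Å long (0.32). As for its character, judged by how far the bond changes have come, the transition state is early.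

That leaves the height. The path's own profile yields an 18.4 kcal/mol barrier in electronic energy above the complex of the two partners at B3LYP-D3(BJ)/def2-SVP in the gas phase. A single-point energy on the same geometries gives a 23.0 kcal/mol barrier in electronic energy above the complex of the two partners at ωB97M-V/def2-TZVP//B3LYP-D3(BJ)/def2-SVP in the gas phase.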